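How do a diazo compound and a thiocarbonyl group get joined into one ring, and what does the joining cost?

Let us begin with the bonds that have to be made and broken, read straight off the drawing: `CC[CH:5]=[N+:2]=[N-:7].C1CC[C:1](=[S:8])CC1>>CC[C@@H:5]1[N:2]=[N:7][C:1]2(CCCCC2)[S:8]1`. C5-S8 forms and N7-C1 forms, so two new bonds link the partners. C5-N2 drops to a single bond, and S8-C1 drops to a single bond.

Now read the left side slowly. In the diazo compound, C5 carries an ethyl group and one hydrogen and is joined to N2, and N2 is joined to the end nitrogen N7. N2 bears the formal positive charge and N7 the formal negative charge. In its partner, C1 sits in a six-membered ring and is joined to S8 by a double bond. Each end of the chain of C5, N2 and N7 finds an atom of that double bond: C5 meets S8, and N7 meets C1. On the right side, C5, N2, N7, C1 and S8 make up a ring of five atoms, drawn with a double bond between N2 and N7 and with the formal charges gone. C1 stays in its six-membered ring, so that carbon belongs to both rings, and C5 now carries four different groups.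

As drawn, from left to right, this step is a 1,3-dipolar cycloaddition of a diazo compound to a thiocarbonyl group.

Before we walk along the path, one convention: unless something else is named, barriers are counted from the complex of the two partners and given in electronic energy, in the gas phase, at B3LYP-D3(BJ)/def2-SVP. Likewise, the bond orders are of Wiberg's kind, in the IAO basis.

Keep your eye on the distances C5-S8 and N7-C1 now. Where on the path does the transition state lie? Once 41% of the stretch of the path in which the bonds change lies behind, the electronic energy at B3LYP-D3(BJ)/def2-SVP in the gas phase has come to 6.9 kcal/mol above the complex of the two partners; C5-S8 measures 2.49 Å (bond order 0.31), N7-C1 measures 2.26 Å (0.30). The calculation gives a barrier of 6.9 kcal/mol in electronic energy above the complex of the two partners at B3LYP-D3(BJ)/def2-SVP in the gas phase, beside a barrier of 8.0 kcal/mol in electronic energy above the complex of the two partners at ωB97M-V/def2-TZVP//B3LYP-D3(BJ)/def2-SVP in the gas phase. The two forming bonds have made 30% of their change in bond order at the transition state, on average: by that measure (under 40% early, over 60% late) it is early; where it lies on the way, in per cent of the stretch, is another measure.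

Do C5-S8 and N7-C1 change together, or one after the other? Along the path C5-S8 and N7-C1 change together. For each bond on its own, C5-S8 reaches half of its change at 54% of the stretch of the path in which the bonds change, and N7-C1 reaches half of its change at 57% of that stretch. Along the path the bonds change in one stage.

Stay with C5-S8 and N7-C1 as we read on along the path. Once 99% of the stretch of the path in which the bonds change lies behind, the electronic energy at B3LYP-D3(BJ)/def2-SVP in the gas phase has come to 20.2 kcal/mol below the complex of the two partners; C5-S8 measures 1.95 Å (bond order 0.91), N7-C1 measures 1.55 Å (0.92). At 99% of that stretch the path is not yet at its end: the energy there lies 5.1 kcal/mol above the minimum at the product end of the path. The calculation finds a reaction energy that comes to -25.3 kcal/mol in electronic energy between the minima at the two ends of the path at B3LYP-D3(BJ)/def2-SVP in the gas phase. With the geometries unchanged, a better level, ωB97M-V/def2-TZVP, gives this step a reaction energy of -33.2 kcal/mol.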